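Bonds to make and break, reading `C[C:6](=O)[O:7]/[C:4](C)=[C:5](/c1cccnc1)[C:1](C(F)(F)F)=[O:8]>>C[C:6](=O)[O:8]/[C:1](C(F)(F)F)=[C:5](/c1cccnc1)[C:4](C)=[O:7]`: O8-C6 is made and O7-C6 is broken. The step drawn here, read from left to right, is a 1,5-shift of an acyl group between the two oxygens of an enol ester of a 1,3-dicarbonyl compound. In the reactant, C6 is the carbonyl carbon of an acetyl group: it bears a methyl group and a doubly bonded oxygen, and its third bond goes to O7. O7 is the enol oxygen on C4. C4 also bears a methyl group and is doubly bonded to C5. C5 is the middle carbon of the chain: it carries a pyridine ring, joined through the ring carbon that has one carbon between it and the ring nitrogen, and it is singly bonded to C1. C1 is a ketone carbon with a trifluoromethyl group and a double bond to O8. Across the double bond between C4 and C5, as drawn, O7 stands trans to the pyridine ring and cis to C1. The chain O7, C4, C5, C1, O8 links the two oxygens that share the acetyl group in this step. The four bonds of that chain change order in the same step: C1-C5 rises to a double bond, C4-O7 rises to a double bond, O8-C1 drops to a single bond and C5-C4 drops to a single bond. No bond of the pyridine ring, the trifluoromethyl group or the methyl groups changes. The product is `C[C:6](=O)[O:8]/[C:1](=[C:5](\[C:4](C)=[O:7])c1cccnc1)C(F)(F)F`: O8 now bears the acetyl group and is the enol oxygen on C1, trans to the pyridine ring across the new double bond, and C4 is now a ketone carbon bearing its methyl group. The geometries come from B3LYP-D3(BJ)/def2-SVP; the barriers, electronic energies in the gas phase, count from the reactant at its lowest located minimum. The barrier of this step: 17.6 kcal/mol at M06-2X/def2-TZVP; 15.4 kcal/mol at ωB97M-V/def2-TZVP; the move, -2.2 kcal/mol. Its class, 160 steps computed alike, has a median of -2.1 kcal/mol for that change, with eight of ten from -2.6 kcal/mol to -1.7 kcal/mol: this step lies inside that span. Add the class's median to a barrier at M06-2X/def2-TZVP: in eight of ten or more of these steps the sum lay within 0.5 kcal/mol of the barrier at ωB97M-V/def2-TZVP; on a next step of the class allow for as much. Held against this step: the sum, 15.5 kcal/mol, lies 0.1 kcal/mol from the barrier at ωB97M-V/def2-TZVP, 15.4 kcal/mol: inside the allowance.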